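What the forecaster could see was the pair of drawn structures, the bonds that change, and the question asked; what it could not see was any number of the calculation. The reaction is `C[C:3]#[N+:6][O-:1].O=C1CC[CH:9]=[C:7]1Br>>C[C:3]1=[N:6][O:1][C@@H:9]2CCC(=O)[C@:7]12Br`. As drawn, partner A is `C[C:3]#[N+:6][O-:1]`, which bears O1, C3 and N6, and partner B is `O=C1CC[CH:9]=[C:7]1Br`, which bears C7 and C9. In partner A a methyl group sits on C3, which is joined to N6, and N6 carries O1 with its formal negative charge. In partner B the ring of five atoms holds a ketone next to C7, which also bears the bromine, while C9 carries a hydrogen. Two bonds form: C3-C7 closes at the bromine-bearing carbon, and O1-C9 closes at the other end of the double bond. The product `C[C:3]1=[N:6][O:1][C@@H:9]2CCC(=O)[C@:7]12Br` has a new ring of five atoms fused to the old one along C7-C9.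

The forecaster reasoned that the ketone would leave C9 short of electrons and that the oxygen end of partner A would pair sensibly with it. It thought that additions of this kind should have the carbon-carbon contact more advanced than the carbon-oxygen contact, so it expected O1-C9 to be the longer of the two distances at the saddle point. For the barrier, the forecaster argued that the cyclic alkene should help, but that a carbon ending up with four substituents, one of them bromine, would push the value upward. The forecaster judged that both new bonds would still be well beyond their final lengths and that the reactants would be only moderately distorted, so it expected a transition state close to the reactant side.

The geometry comes first. In the optimised saddle point the reacting atoms form a ring of five atoms, and it shows a C3-C7 distance of 2.21 Å at the transition state. On this carbon-carbon contact, the forecast of 2.20 Å for C3-C7 came out 0.01 Å too short, which counts as a hit. The other contact appears as an O1-C9 distance of 2.12 Å. The forecast of 2.40 Å for O1-C9 came out 0.28 Å too long. For reference, the finished ring has a C3-C7 distance of 1.51 Å at the product end of the path and an O1-C9 distance of 1.45 Å.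

How far the bonding has changed is a separate question from distance, and here bond orders are Wiberg bond orders in the IAO basis and charges are IAO charges, at B3LYP-D3(BJ)/def2-SVP. By that count, the bond order of C3-C7 at the transition state, 0.29, and that of O1-C9, 0.31, are about the same. The calculation also assigns a synchronicity of 0.93 at the transition state, and the path runs in one stage. Inside the two partners, the saddle point keeps a C3-N6 bond order of 2.13 at the transition state and a C7-C9 bond order of 1.46. Expressed as progress, on average the two forming bonds stand at 32% of their change in bond order. Regarding the place of the saddle point along the path, the blind forecast that the transition state would be early holds: this is an early transition state.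

The exchange of charge between the two molecules can be stated in one line: partner A has given up 0.04 e of charge at the transition state. The frontier orbitals give the two possible pairings, and the gap from the HOMO of partner B to the LUMO of partner A at B3LYP-D3(BJ)/def2-SVP, 7.8 eV, is larger than the gap from the HOMO of partner A to the LUMO of partner B at B3LYP-D3(BJ)/def2-SVP, 5.1 eV.

Energies come next, and a convention is needed: what follows is electronic energy at ωB97M-V/def2-TZVP on geometries from B3LYP-D3(BJ)/def2-SVP in the gas phase wherever nothing else is named, with each barrier counted from the separated molecules. The reaction as a whole has a reaction energy of -45.2 kcal/mol in electronic energy between the separate, relaxed molecules of the two sides at ωB97M-V/def2-TZVP//B3LYP-D3(BJ)/def2-SVP in the gas phase. A decomposition of the climb is available at the level of the geometry, where the 21.8 kcal/mol of electronic energy to distort partner A, the 7.2 kcal/mol of electronic energy to distort partner B and the electronic interaction energy of -23.1 kcal/mol between them add up to the barrier of 5.9 kcal/mol in electronic energy above the separated molecules at B3LYP-D3(BJ)/def2-SVP in the gas phase. The surroundings were varied as well. Going from the gas phase to the SMD (solvation model based on density) continuum model of toluene at B3LYP-D3(BJ)/def2-SVP, in electronic energy, raises the barrier, counted from the separated molecules, by 3.4 kcal/mol, and going from the gas phase to the SMD (solvation model based on density) continuum model of acetonitrile at B3LYP-D3(BJ)/def2-SVP, in electronic energy, raises the barrier, counted from the separated molecules, by 4.4 kcal/mol. The choice of functional matters on the same fixed geometries; one method yields a barrier in electronic energy above the separated molecules at B3LYP/6-31G(d)//B3LYP-D3(BJ)/def2-SVP in the gas phase that comes to 14.1 kcal/mol. Another yields a barrier in electronic energy above the separated molecules at M06-2X/6-31G(d)//B3LYP-D3(BJ)/def2-SVP in the gas phase that comes to 9.0 kcal/mol. The reference method of this discussion returns a barrier in electronic energy above the separated molecules at ωB97M-V/def2-TZVP//B3LYP-D3(BJ)/def2-SVP in the gas phase that comes to 9.9 kcal/mol. Against that figure, the blind forecast of 13.0 kcal/mol for the barrier in electronic energy above the separated molecules at ωB97M-V/def2-TZVP//B3LYP-D3(BJ)/def2-SVP in the gas phase came out 3.1 kcal/mol too high.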